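Notes to self on a ring contraction. What the forecaster could see: the two drawn structures, the list of bonds that change, the level and the medium. What it could not see: any energy, length or bond order from the calculation.

The structures first. The reactant `C[n:5]1[c:1](O)[c:6](O)[nH][c:4]1=O` is a five-membered ring. N5 carries a methyl group and is bonded to C1 and to the carbonyl carbon C4. C1 and C6 each carry a hydroxyl group. The other ring nitrogen carries a hydrogen and links C6 to C4. In the product `C/[N:5]=[C:1](\O)[C:6]1(O)N[C:4]1=O` C4 has left N5 and is attached to C6. As drawn, N5-C4 breaks and C4-C6 forms. That leaves a three-membered ring made of C6, the nitrogen with the hydrogen, and C4. N5 now lies outside the ring, where N5-C1 rises to a double bond, and C1-C6 drops to a single bond. The reacting atoms N5, C1, C6 and C4 form a ring of four atoms at the transition state.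

Now the reasoning from the structures alone. The forecaster pictured the step as a shift of C4 from N5 to C6. The forecaster reasoned that the cyclic delocalization of the flat conjugated reactant would be lost entirely. It reasoned that a three-membered cyclic amide would be a costly thing to build in exchange. Both changes should cost energy, so the forecaster expected a transition state lying toward the product side. The forecaster thought that the hydroxyl on C6 and the neighbouring nitrogen lone pair could support positive character on C4 as it detaches, but was probably mistaken about the hydroxyl, since of the two only the nitrogen is bonded to C4 and can donate to it directly. It thought that the hydroxyl on C1 might help the developing imine. In the forecaster's view none of this would make up for the losses, so the barrier should exceed those of ordinary sigmatropic shifts. For the geometry the forecaster expected a forming bond already fairly short, and it expected the breaking bond to be considerably stretched, with C4 bridging both partners.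

On to the calculation, geometry first. The optimised saddle point has a single imaginary frequency of 531i cm-1. Its new bond shows up as C4-C6 measuring 1.70 Å at the transition state, to be set beside C4-C6 measuring 1.49 Å at the product end of the path. The blind forecast of 1.85 Å for C4-C6 at the transition state came out 0.15 Å too long, which counts as a hit. For the other bond, the starting value is N5-C4 measuring 1.40 Å at the reactant end of the path, and the saddle point has N5-C4 measuring 1.83 Å at the transition state. On this second distance, the forecast of 2.05 Å for N5-C4 came out 0.22 Å too long.

How does the motion divide between the two bonds? In the mode, C4-C6 makes up 50% of the stretching of the two forming and breaking bonds in the imaginary mode. Along the whole route the path has a single stage, and along the path C4-C6 and N5-C4 change together.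

Next, how far the bonding has come. A definition is needed here: by bond order is meant the Wiberg bond order in the IAO basis, by charge the IAO charge, at B3LYP-D3(BJ)/def2-SVP. The computed structure carries a C4-C6 bond order of 0.55 at the transition state and an N5-C4 bond order of 0.49. The two bonds that only change their order show an N5-C1 bond order of 1.50 and a C1-C6 bond order of 1.11. As a single figure, on average the two forming and breaking bonds stand at 59% of their change in bond order. Regarding where the saddle point lies on the path: the blind forecast that the transition state would be late does not hold: this is a central transition state.

Energies come at the end, with the convention stated once: barriers are counted from the minimum at the reactant end of the path; unless something else is named they are given in electronic energy, in the gas phase, at ωB97M-V/def2-TZVP//B3LYP-D3(BJ)/def2-SVP. Between the two ends the calculation finds a reaction energy in electronic energy between the minima at the two ends of the path at ωB97M-V/def2-TZVP//B3LYP-D3(BJ)/def2-SVP in the gas phase that comes to 36.1 kcal/mol. The climb to the saddle point comes out as a barrier in electronic energy above the minimum at the reactant end of the path at ωB97M-V/def2-TZVP//B3LYP-D3(BJ)/def2-SVP in the gas phase that comes to 80.8 kcal/mol. The blind forecast of 68.0 kcal/mol for the barrier in electronic energy above the minimum at the reactant end of the path at ωB97M-V/def2-TZVP//B3LYP-D3(BJ)/def2-SVP in the gas phase came out 12.8 kcal/mol too low.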